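The bonds to be made and broken can be read from the drawn reaction `C[C:6](/[CH:7]=[N:4]/c1ccc(-c2ccoc2)cc1)=[N+:5]=[N-:8]>>C[c:6]1[cH:7][n:4](-c2ccc(-c3ccoc3)cc2)[n:8][n:5]1`: N4-N8 is made, and none is broken. The step drawn here, read from left to right, is a ring closure of an alpha-diazoimine to a 1,2,3-triazole. Each side holds one molecule, and the two molecules are isomers. On the reactant side N8 is the terminal atom of the diazo group and carries the formal negative charge, while N5, the central atom of that group, carries the formal positive charge. C6 is the diazo carbon and bears a methyl group. C7 is the imine carbon and bears one hydrogen. N4 is the imine nitrogen, and its substituent is a benzene ring with a furan ring in the para position. The reactant is an open chain, with N8 at one end of the reacting stretch and N4 at the other. The product is a neutral triazole, a ring of five atoms, three of them adjacent nitrogens and two of them carbons, and it has no formal charges. The new bond N4-N8 closes this ring, and in the product N4 is bonded to N8, C7 and the benzene ring. In a drawing of the ring with alternating bonds, C7-C6, a single bond in the reactant, gains double-bond character. N4-C7, drawn double in the imine, drops to a single bond. The carbon-nitrogen bond of the diazo group also drops to a single bond. Geometries, harmonic frequencies and energies are all computed at B3LYP-D3(BJ)/def2-SVP in the gas phase; each reaction energy is the difference between the minima at the two ends of the path: what the product side has, less what the reactant side has; in this class one molecule becomes another. In electronic energy the reaction energy is -21.0 kcal/mol, with zero-point energy -18.9 kcal/mol: this step's correction comes to +2.1 kcal/mol. Zero-point energy is what vibrations hold even at absolute zero; as many molecules leave as entered, and what changes is how stiff the vibrations are. Leaving the class aside and counting all 550 computed steps in which one molecule becomes another, none larger than 23 non-hydrogen atoms, around a median of +0.3 kcal/mol, four in five of the corrections lie from -1.0 kcal/mol to +2.1 kcal/mol; a step of an unknown class can go by its electronic reaction energy alone, give or take 1.8 kcal/mol. In this class by itself 38 steps are counted: a median correction of +2.0 kcal/mol, with four in five from +2.0 kcal/mol to +2.2 kcal/mol; this step's own correction lies inside that range. Knowing the class sharpens the estimate: add 2.0 kcal/mol to the electronic reaction energy of a further step to reach the one with zero-point energy, margin 0.2 kcal/mol, that range's farthest reach from its median; both margins are on the correction between the two kinds of energy, neither on the level's own error. Here the rule by the count of molecules leaves -21.0 kcal/mol as it stands, and the calculation gives -18.9 kcal/mol: a gap of 2.1 kcal/mol, outside that rule's margin of 1.8 kcal/mol. The class's rule on this step: -21.0 kcal/mol plus 2.0 kcal/mol gives -19.0 kcal/mol, 0.1 kcal/mol from the computed -18.9 kcal/mol, inside the class's margin of 0.2 kcal/mol; the nearer estimate is the class's.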